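The bonds to make and break in `Brc1ccc(S[C:3]([O:6][CH2:5][CH:7]=[CH2:4])=[S:2])cc1>>Brc1ccc(S[C:3](=[O:6])[S:2][CH2:4][CH:7]=[CH2:5])cc1`: S2-C4 forms, joining the sulfur on C3 to the far end of the allyl chain, and O6-C5 breaks, cutting that chain from oxygen. The reactant is built around C3. This carbon bears S2 through a double bond, O6 through a single bond, and a second, unlabelled sulfur that carries a benzene ring with bromine in the para position. O6 bears the allyl chain: C5 is the methylene next to oxygen, C7 is the middle carbon with one hydrogen, and C4 is the terminal methylene, double-bonded to C7. The chain has no substituent on any of these three carbons. At the saddle point, S2, C3, O6, C5, C7 and C4 form a ring of six atoms, in a boat shape. In the same step, C3-O6 rises to a double bond, which makes C3 a carbonyl carbon, and S2-C3 drops to a single bond. C5-C7 rises to a double bond and C7-C4 drops to a single bond. The allyl chain now hangs from S2 through C4, and C5 is its terminal methylene. The numbers of 33 reactions of our own computing, each, as drawn, a [3,3] rearrangement of an O-allylic thiono compound to the S-allylic thiolo compound, drawn as one step, stand together on a card (a summary in numbers, counted over reactions of one class) of this reaction's class; they all start from an O-allyl xanthate whose allyl part bears no group; where a reaction has more than one path, the card counts the one that passes through a boat-shaped saddle point. Electronic energies throughout, at ωB97M-V/def2-TZVP//B3LYP-D3(BJ)/def2-SVP in the gas phase; barriers are measured from the minimum at the reactant end of the path. The card's barriers: median 30.0 kcal/mol; eight in ten from 27.8 kcal/mol to 31.2 kcal/mol. Estimating each member by the median of all the others gives a mean absolute error of 1.2 kcal/mol, and 85% of the members come out within two kcal/mol. Estimated from the other members alone, this reaction's barrier is 29.7 kcal/mol. This reaction's calculated barrier is 30.2 kcal/mol. Against the card's middle eight tenths this barrier lies inside the span. At 0.5 kcal/mol too low, the estimate's miss is smaller than the card's mean error of 1.2 kcal/mol. At the saddle point, S2-C4: between 2.58 Å and 2.69 Å in eight of ten of the card's reactions, 2.61 Å by the card's estimate, 2.60 Å in the calculation; O6-C5: between 1.90 Å and 1.93 Å in eight of ten of the card's reactions, 1.91 Å by the card's estimate, 1.90 Å in the calculation.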